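Look first at what hangs on the nitrogen in `O=CC[N:9]([CH3:7])[CH3:6]`. N9 carries three carbon arms. Two of them are plain methyl groups, C7 and C6. The third is a methylene group that leads on to an aldehyde, and none of its atoms takes part. What has to happen? One hydrogen leaves each methyl group: C7-H7 breaks, C6-H6 breaks, and H6-H7 forms as the new bond of `[H][H]`. The organic product is `O=CC[N+:9](=[CH2:7])[CH2-:6]`, drawn with a positive nitrogen, a double bond to C7 and a negative charge on C6. Count the reacting atoms, H7, C7, N9, C6 and H6, and you have a ring of five at the transition state.

What would you guess from the drawings alone? A forecaster who saw only the structures tried. The forecaster reasoned that two strong bonds to hydrogen are given up for only one new bond. It reasoned that the organic product is charge-separated, so the barrier should be very high. The forecaster thought that the two hydrogens would play different parts. H7 was expected to go as a hydride, pushed out by the lone pair of the nitrogen, so C7-H7 should change before C6-H6. H6 would then be taken off as a proton by that hydride. The forecaster pictured one transition state but a path in two stages. Since the reaction should cost so much energy, the forecaster expected a late transition state.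

Now walk along the path with me, after two conventions. For the bonds, bond orders are Wiberg bond orders in the IAO basis and charges are IAO charges. For the energies, unless something else is named, an energy here is an electronic energy at B3LYP-D3(BJ)/def2-SVP in the gas phase, and a barrier is counted from the minimum at the reactant end of the path.

Where do the two hydrogens stand while you are still on the slope? Compare the two methyl groups with each other, and keep an eye on the distance between H7 and H6: at 23% of the stretch of the path in which the bonds change the electronic energy at B3LYP-D3(BJ)/def2-SVP in the gas phase is 57.7 kcal/mol above the minimum at the reactant end of the path, with H6-H7 at 1.20 Å (bond order 0.25), C6-H6 at 1.46 Å (0.67), C7-H7 at 1.46 Å (0.67).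

Next, go on to the top region and put the same three bonds side by side again. There at 51% of that stretch the energy is 69.3 kcal/mol, with H6-H7 at 0.89 Å (bond order 0.67), C6-H6 at 1.78 Å (0.28), C7-H7 at 1.77 Å (0.28).

Which of the two bonds to hydrogen goes first? On the sequence, the blind forecast that C7-H7 would change before C6-H6 along the path does not hold: along the path C6-H6 and C7-H7 change together. And how many stages does the path have? On its shape, the forecast that the path would run in two stages does not hold: the path runs in one stage.

Where does the transition state lie? In the calculation, the transition state comes at 48% of the stretch of the path in which the bonds change. On its character, the blind forecast that the transition state would be late holds: judged by how far the bond changes have come, the transition state is late.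

How high is the climb? The calculation gives a 69.3 kcal/mol barrier in electronic energy above the minimum at the reactant end of the path at B3LYP-D3(BJ)/def2-SVP in the gas phase. A single-point energy on the same geometries gives a 75.6 kcal/mol barrier in electronic energy above the minimum at the reactant end of the path at ωB97M-V/def2-TZVP//B3LYP-D3(BJ)/def2-SVP in the gas phase. As for the height, the blind forecast of 98.0 kcal/mol for the barrier in electronic energy above the minimum at the reactant end of the path at B3LYP-D3(BJ)/def2-SVP in the gas phase came out 28.7 kcal/mol too high.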